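Question: for the step `C[C:4](=[O:5])/[CH:6]=[C:7](/C(F)(F)F)[CH3:3]>>C/[C:4]([OH:5])=[CH:6]/[C:7](C(F)(F)F)=[CH2:3]`, how high is the barrier at each level of theory, and how far does the number differ from level to level?

Answer: H3-O5 forms and H3-C3 breaks. H3 starts on C3, the methyl carbon bonded to C7, and ends on O5, the carbonyl oxygen on C4. A chain of atoms links these two ends: C7 is double-bonded to C6, and C6 is bonded to C4. C7 also carries the trifluoromethyl group, and C4 carries a second methyl group. As the structures are drawn, the bonds along the chain change too: C3-C7 rises to a double bond, C7-C6 drops to a single bond, C6-C4 rises to a double bond and C4-O5 drops to a single bond. The product has a hydroxyl group on C4 and a methylene end at C3, with the trifluoromethyl group still on C7. As drawn, from left to right, this step is a [1,5] sigmatropic shift of hydrogen from a methyl group, cis to the carbonyl group, to the oxygen of an enone or enal, giving a dienol.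

The saddle point and the minima on both sides were optimised at B3LYP-D3(BJ)/def2-SVP, and every other level is a single point on those geometries. Two questions are open. How high does the saddle point lie above the reactant at each level? And what energy separates the two sides at each level?

What follows is electronic energy at B3LYP-D3(BJ)/def2-SVP in the gas phase wherever nothing else is named, with each barrier counted from the reactant at its lowest located minimum. For the first question, the calculation gives a barrier in electronic energy above the reactant at its lowest located minimum at B3LYP-D3(BJ)/def2-SVP in the gas phase that comes to 29.3 kcal/mol. The first single point yields a barrier in electronic energy above the reactant at its lowest located minimum at PBE0-D3(BJ)/def2-SVP//B3LYP-D3(BJ)/def2-SVP in the gas phase that comes to 27.6 kcal/mol. The next one brings a barrier in electronic energy above the reactant at its lowest located minimum at M06-2X/6-311+G(d,p)//B3LYP-D3(BJ)/def2-SVP in the gas phase that comes to 31.9 kcal/mol. The remaining single point arrives at a barrier in electronic energy above the reactant at its lowest located minimum at ωB97X-D/6-311+G(d,p)//B3LYP-D3(BJ)/def2-SVP in the gas phase that comes to 32.5 kcal/mol.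

Now the reaction energies, in the same order of levels. The two sides are separated by a 10.2 kcal/mol reaction energy in electronic energy between the separate, relaxed molecules of the two sides at B3LYP-D3(BJ)/def2-SVP in the gas phase. The first single point then returns a 9.6 kcal/mol reaction energy in electronic energy between the separate, relaxed molecules of the two sides at PBE0-D3(BJ)/def2-SVP//B3LYP-D3(BJ)/def2-SVP in the gas phase. The next entry is a 7.6 kcal/mol reaction energy in electronic energy between the separate, relaxed molecules of the two sides at M06-2X/6-311+G(d,p)//B3LYP-D3(BJ)/def2-SVP in the gas phase. The series closes with a 10.2 kcal/mol reaction energy in electronic energy between the separate, relaxed molecules of the two sides at ωB97X-D/6-311+G(d,p)//B3LYP-D3(BJ)/def2-SVP in the gas phase.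

What remains is the distance of each single-point barrier from the barrier at the level of the geometries. Taking the levels in the same order once more, set against B3LYP-D3(BJ)/def2-SVP, PBE0-D3(BJ)/def2-SVP//B3LYP-D3(BJ)/def2-SVP lowers the barrier, counted from the reactant at its lowest located minimum, by 1.7 kcal/mol, both in electronic energy in the gas phase. Next, set against B3LYP-D3(BJ)/def2-SVP, M06-2X/6-311+G(d,p)//B3LYP-D3(BJ)/def2-SVP raises the barrier, counted from the reactant at its lowest located minimum, by 2.6 kcal/mol, both in electronic energy in the gas phase. Finally, set against B3LYP-D3(BJ)/def2-SVP, ωB97X-D/6-311+G(d,p)//B3LYP-D3(BJ)/def2-SVP raises the barrier, counted from the reactant at its lowest located minimum, by 3.2 kcal/mol, both in electronic energy in the gas phase.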